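Which bonds have to be made and which broken, and between which labelled atoms, in `COC(OC)[C:7]([C-:4](C(F)(F)F)[N+:1](C)=[CH2:9])=[O:8]>>COC(OC)[C:7]1=[C:4](C(F)(F)F)[N:1](C)[CH2:9][O:8]1`? The step drawn here, read from left to right, is a ring closure of an acyl azomethine ylide to a 4-oxazoline.

Take the left side. You have an open chain with two formal charges, plus on N1 and minus on C4, and the molecule as a whole is neutral. What does N1 bear? A methyl group, a single bond to C4 and a double bond to C9, the methylene end. What does C4 bear? Besides N1, it holds a trifluoromethyl group and C7. And C7? It is a carbonyl carbon, double-bonded to O8, and it also holds a dimethoxymethyl group, a carbon with two methoxy groups and one hydrogen.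

Which atoms have to meet? C9 and O8, the two ends of the chain. One bond forms, C9-O8, and the drawing shows no bond breaking outright. N1-C9 drops to a single bond, C7-O8 drops to a single bond, and C4-C7 rises to a double bond. What is new on the right? A five-membered ring, in which O8 bears C7 and C9, and C9 bears O8 and N1. The formal charges on N1 and C4 are gone.

Counted from the reactant at its lowest located minimum: electronic energies, gas phase, geometries from B3LYP-D3(BJ)/def2-SVP throughout. At B3LYP-D3(BJ)/def2-SVP this step's barrier is 5.2 kcal/mol, at B3LYP-D3(BJ)/def2-TZVP 3.9 kcal/mol: a move by -1.3 kcal/mol. The median move among 55 steps of its class computed alike is -0.4 kcal/mol; the middle eight tenths reach from -1.2 kcal/mol to +0.2 kcal/mol: this step lies under the lower end of that span. Little comes from the class's median move, -0.4 kcal/mol, so look to the allowance; take what B3LYP-D3(BJ)/def2-SVP gives for the barrier of a next step computed alike, add the class's median, and the result estimates the B3LYP-D3(BJ)/def2-TZVP barrier within an allowance of 0.8 kcal/mol: for eight of ten or more of the counted steps the allowance was enough. This step's own barriers, 5.2 kcal/mol at B3LYP-D3(BJ)/def2-SVP and 3.9 kcal/mol at B3LYP-D3(BJ)/def2-TZVP, differ by 1.3 kcal/mol; the sum with the median is 4.8 kcal/mol, 0.9 kcal/mol the distance left: outside the allowance. The 55 steps counted include this step.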